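Take the drawing as it stands, `CO[C:5](=O)[C:4]#[N:1]>>CO[C:5](=O)[N+:1]#[C-:4]`: on C5 you find a doubly bonded oxygen and a methoxy group, and C5 is also bonded to C4, the carbon of a cyano group. In this step a carbon-nitrogen bond forms and a carbon-carbon bond breaks; the steps of its class, steps that start from one molecule, taken from two public data sets and computed anew, all share this pattern of bonds between the same elements. The class takes in which changing bonds share an atom and leaves out all else in a structure; in size the members go up to 10 non-hydrogen atoms.

What do you have on the left? It is methyl cyanoformate, a single molecule of six non-hydrogen atoms with no formal charge. Three of those atoms react: C5, C4 and N1. C4 has two neighbours, C5 and N1, and its bond to N1 is drawn as a triple bond. N1 has C4 as its one neighbour. The methoxy oxygen and the carbonyl oxygen stand one bond away from C5, and the methyl carbon stands two bonds away. None of the three reacting atoms bears a hydrogen.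

Which bonds change? C5-C4 breaks and C5-N1 forms in the same step. At the saddle point the reacting atoms form a ring of three atoms. And what is new on the right? C5 now bears N1, which makes the product methyl isocyanoformate, an isocyano group on the ester carbon. N1 has a formal positive charge, and C4, now bonded to N1 alone, has a formal negative charge.

Electronic energies in the gas phase, barriers from the minimum at the reactant end of the path; both levels on geometries from B3LYP-D3(BJ)/def2-SVP. 48.1 kcal/mol at B3LYP/def2-SVP, 47.9 kcal/mol at B3LYP-D3(BJ)/def2-SVP: this step's barrier moves by -0.2 kcal/mol between the two. In its class, 297 steps computed alike, the same change comes to -0.3 kcal/mol in the median and to between -1.0 kcal/mol and +0.4 kcal/mol in eight of ten: this step lies inside that span. Between B3LYP/def2-SVP and B3LYP-D3(BJ)/def2-SVP the class's median move is small, -0.3 kcal/mol: on a next step of this class computed alike it is the allowance that counts: 0.7 kcal/mol around the barrier at B3LYP/def2-SVP with the median added, as in eight of ten or more of these steps. If nothing is added, this step's barrier at B3LYP/def2-SVP is 0.2 kcal/mol off the one at B3LYP-D3(BJ)/def2-SVP; adding the median gives 47.8 kcal/mol and leaves 0.1 kcal/mol: within the allowance. This step is one of the 297 steps counted.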